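`CC(C)[C:3](=[O:1])[N:5](C)[SiH:7](C)C>>CC(C)/[C:3]([O:1][SiH:7](C)C)=[N:5]\C`

`C[N:5]([CH:3]=[O:1])[SiH:7](C)C>>C/[N:5]=[CH:3]/[O:1][SiH:7](C)C`

As drawn, from left to right, either reaction is a 1,3-shift of a silyl group from nitrogen to oxygen.

Same in both: the core is a carbonyl carbon, C3, double-bonded to O1 and single-bonded to N5. N5 carries a methyl group and a dimethylsilyl group; the silicon of that group is Si7, and it holds two methyl groups and one hydrogen. Each reactant is an amide with silicon on its nitrogen. The isopropyl member and the hydrogen member make and break the same bonds: Si7-O1 forms and Si7-N5 breaks. In the same step N5-C3 rises to a double bond and C3-O1 drops to a single bond. The one group that changes sits on C3: the isopropyl member has an isopropyl group there, and the hydrogen member has a plain hydrogen, giving a formamide as its reactant. C3 is an end of neither Si7-O1 nor Si7-N5; it stands right next to O1 and N5, the atoms that gain and lose silicon. Both products are silyl imidates: C3 keeps its group and is double-bonded to N5, which keeps its methyl group, and single-bonded to O1, which now bears the dimethylsilyl group.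

The geometries come from the gas phase for both media; every barrier below is an electronic energy at B3LYP-D3(BJ)/def2-SVP; no lower barrier is named where the two lie within 1.0 kcal/mol; either member's barrier starts from the reactant at its lowest located minimum.

The barriers in the gas phase are 14.9 kcal/mol for the isopropyl member and 20.0 kcal/mol for the hydrogen member; between the two lies a gap of 5.1 kcal/mol, the isopropyl member being the lower.

The isopropyl member's barrier stands at 15.3 kcal/mol and the hydrogen member's at 19.8 kcal/mol in a conductor-like polarizable continuum model of acetonitrile: the two lie 4.5 kcal/mol apart, and the isopropyl member has the lower barrier.

Set against the gas phase, the conductor-like model of acetonitrile moves the isopropyl member's barrier by +0.4 kcal/mol and the hydrogen member's by -0.2 kcal/mol; with its sign, as the hydrogen member's barrier less the isopropyl member's, the gap reads +5.1 kcal/mol and then +4.5 kcal/mol: a move of 0.6 kcal/mol.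

Taking the counted pairs of the class together, 244 pairs of 171 reactions, the same change of medium moves a barrier by 0.8 kcal/mol in the median and a pair's gap by 0.2 kcal/mol, sizes without sign; eight of ten gaps move by 0.5 kcal/mol or less; among the 162 pairs with a called gap in the gas phase the order is the same in the conductor-like model of acetonitrile for 152, the other way round for none and too close to call for 10; this pair is one of those counted.

If a further pair of this class is in question, carry the gap over from the gas phase to the conductor-like model of acetonitrile unchanged and allow 0.5 kcal/mol, which covers eight cases of ten; against a gap's 0.2 kcal/mol, a barrier's own median move is 0.8 kcal/mol: twice as much or more; these numbers are on the change of medium alone, not on how true the continuum model is.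

Here the gap moves by 0.6 kcal/mol, which is beyond the allowance of 0.5 kcal/mol; the pair's order holds: the isopropyl member has the lower barrier in the gas phase and in the conductor-like model of acetonitrile.

How often such an estimate holds was counted on some computed cases of the class; for further cases it may hold less often.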